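Five atoms make up the ring in which the bonds change in `C[N-:4][N+:9]#[C:7]C(F)(F)F.C1CC[C:5](=[O:2])C1>>C[N:4]1[N:9]=[C:7](C(F)(F)F)[O:2][C:5]12CCCC2`: N4, N9 and C7 from one molecule, C5 and O2 from the other. The step drawn here, read from left to right, is a 1,3-dipolar cycloaddition of a nitrile imine to a carbonyl group. On the left, N4 carries the methyl group and a negative charge, N9 carries a positive charge, and C7 holds the trifluoromethyl group, with a triple bond drawn between N9 and C7. The other partner is a ketone on a ring of five carbons. Its carbonyl carbon is C5 and its oxygen is O2. Two new bonds form, C7-O2 and N4-C5. O2-C5 drops to a single bond, and C7-N9, drawn triple, is drawn double in the product. C5 ends up shared by the new ring and the old carbon ring.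

As someone who has to plan reactions, I want one number for the climb, and several are on offer. How high is the barrier? Counted from where? How far does it move with the level of theory, and how far with the medium?

What follows is electronic energy at ωB97M-V/def2-TZVP on geometries from B3LYP-D3(BJ)/def2-SVP in the gas phase wherever nothing else is named, with each barrier counted from the separated molecules. The climb to the saddle point comes out as a barrier in electronic energy above the separated molecules at ωB97M-V/def2-TZVP//B3LYP-D3(BJ)/def2-SVP in the gas phase that comes to 8.3 kcal/mol.

The two molecules can also sit together as a complex, and that minimum is a second place to start the count. From that zero, the same saddle point carries a barrier in electronic energy above the complex of the two partners at ωB97M-V/def2-TZVP//B3LYP-D3(BJ)/def2-SVP in the gas phase that comes to 13.4 kcal/mol. The two zeros can also be compared at the level that supplied the geometries. Counted from the complex of the two partners the barrier in electronic energy at B3LYP-D3(BJ)/def2-SVP in the gas phase is 7.1 kcal/mol higher than counted from the separated molecules. Keep basis-set superposition in mind: with a double-zeta basis, partners that sit close use each other's basis functions, so the complex and the saddle point both come out a few kcal/mol too low relative to the separated molecules. Now go back to the separated molecules, keep every geometry, and change only the method used for the energy.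

On the geometries optimised at B3LYP-D3(BJ)/def2-SVP, the saddle point's and those of the minima on both sides, the barrier in electronic energy above the separated molecules in the gas phase comes to 5.2 kcal/mol at B3LYP-D3(BJ)/def2-SVP, 4.7 kcal/mol at B3LYP-D3(BJ)/6-31G(d), 9.9 kcal/mol at B3LYP-D3(BJ)/def2-TZVP, 11.6 kcal/mol at M06-2X/def2-TZVP and 8.3 kcal/mol at ωB97M-V/def2-TZVP. Two of these keep the functional and swap only the basis set. Set against B3LYP-D3(BJ)/def2-SVP, B3LYP-D3(BJ)/6-31G(d)//B3LYP-D3(BJ)/def2-SVP moves the barrier, counted from the separated molecules, by 0.5 kcal/mol, which counts as about the same, both in electronic energy in the gas phase. Set against B3LYP-D3(BJ)/def2-SVP, B3LYP-D3(BJ)/def2-TZVP//B3LYP-D3(BJ)/def2-SVP raises the barrier, counted from the separated molecules, by 4.7 kcal/mol, both in electronic energy in the gas phase. A further comparison swaps the functional and the basis set alike. Set against B3LYP-D3(BJ)/def2-SVP, M06-2X/def2-TZVP//B3LYP-D3(BJ)/def2-SVP raises the barrier, counted from the separated molecules, by 6.4 kcal/mol, both in electronic energy in the gas phase.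

Last comes the surrounding medium, with two continuum models for each of two solvents. Going from the gas phase to a conductor-like polarizable continuum model of acetonitrile at B3LYP-D3(BJ)/def2-SVP, in electronic energy, raises the barrier, counted from the separated molecules, by 3.6 kcal/mol, while going from the gas phase to the SMD (solvation model based on density) continuum model of acetonitrile at B3LYP-D3(BJ)/def2-SVP, in electronic energy, raises the barrier, counted from the separated molecules, by 3.2 kcal/mol. For the other solvent, going from the gas phase to a conductor-like polarizable continuum model of toluene at B3LYP-D3(BJ)/def2-SVP, in electronic energy, raises the barrier, counted from the separated molecules, by 2.0 kcal/mol, while going from the gas phase to the SMD (solvation model based on density) continuum model of toluene at B3LYP-D3(BJ)/def2-SVP, in electronic energy, raises the barrier, counted from the separated molecules, by 2.0 kcal/mol.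

The step shows a -42.4 kcal/mol reaction energy in electronic energy between the minima at the two ends of the path at B3LYP-D3(BJ)/def2-SVP in the gas phase. The path has a -49.7 kcal/mol reaction energy in electronic energy between the minima at the two ends of the path at ωB97M-V/def2-TZVP//B3LYP-D3(BJ)/def2-SVP in the gas phase.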